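Reading the drawing of the reactant, `C[Si](C)(C)Cc1cc[n:8][c:3]([N:7]=[N+:4]=[N-:1])c1`, atom by atom. C3 carries the azide through N7, and its two ring neighbours are N8 and an unlabelled ring carbon bearing hydrogen. N8 is the pyridine nitrogen: it is bonded to C3 on one side and to a second hydrogen-bearing ring carbon on the other, and it has no substituent of its own. The azide is an unbranched chain of three nitrogens. N7 is bonded to C3, N4 sits in the middle with the formal plus charge, and N1 is the terminal atom with the formal minus charge. The ring has one other substituent, a trimethylsilylmethyl group, on the ring carbon across from N8. Its methylene carbon is bonded to that ring carbon, and the silicon carries three methyl groups. One hydrogen-bearing ring carbon separates the substituted carbon from C3, and none of the labelled atoms carries the group.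

The whole step is `C[Si](C)(C)Cc1cc[n:8][c:3]([N:7]=[N+:4]=[N-:1])c1>>C[Si](C)(C)Cc1cc[n:8]2[c:3](c1)[n:7][n:4][n:1]2`, and one molecule does everything. N8-N1 forms, tying the terminal azide nitrogen to the ring nitrogen. As drawn, nothing breaks. C3-N7 gains double-bond character. N4-N1 stays in the nitrogen chain and now lies inside a ring.

The product is `C[Si](C)(C)Cc1cc[n:8]2[c:3](c1)[n:7][n:4][n:1]2`, an isomer of the reactant with no formal charges left. It has a new five-membered ring made of N8, C3, N7, N4 and N1, fused to the six-membered pyridine ring along the bond between N8 and C3. N8 is now shared by both rings. The trimethylsilylmethyl group stays on the same carbon of the six-membered ring, unchanged as drawn.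

A card of this reaction's class is counted over 57 reactions that we have computed ourselves, each with a path that joins its two ends; each is, as drawn, an azide-tetrazole ring closure; all of them start from a 2-azidopyridine with a group at position 4. At ωB97M-V/def2-TZVP//B3LYP-D3(BJ)/def2-SVP in the gas phase, all energies are electronic; a barrier counts from the minimum at the reactant end of the path. Eight of ten barriers of the card lie between 19.7 kcal/mol and 20.4 kcal/mol; the median is 20.1 kcal/mol. The card's test on itself: each member is left out in turn and given the median of the others; the mean absolute error is 0.2 kcal/mol, and 100% of the estimates lie within two kcal/mol. This reaction's own estimate, made without it, is 20.1 kcal/mol. Its calculated barrier is 19.9 kcal/mol. Among the card's barriers this one lies inside the span that holds eight of ten. The estimate is 0.2 kcal/mol too high; this miss is about as large as the card's mean error, 0.2 kcal/mol. At the saddle point, N8-N1: between 1.97 Å and 1.99 Å in eight of ten of the card's reactions, 1.98 Å by the card's estimate, 1.99 Å in the calculation. By how far its bonds have changed, this is an early transition state.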